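Start with what the forecaster could see: the structures, the bonds that change, the level, the medium and the question asked. What it could not see was any number of the calculation. Here is the reaction as drawn: `O=S(=O)(c1ccccc1)[CH:8]=[N+:5]=[N-:4].C/[CH:9]=[CH:3]\C=O>>C[C@@H:9]1[N:4]=[N:5][C@@H:8](S(=O)(=O)c2ccccc2)[C@@H:3]1C=O`. The step drawn here, read from left to right, is a 1,3-dipolar cycloaddition of a diazo compound to an alkene. Partner A is `[N-:4]=[N+:5]=[CH:8]S(=O)(=O)c1ccccc1`, which bears N4, N5 and C8, and partner B is `C/[CH:9]=[CH:3]\C=O`, which bears C3 and C9. Read the product with me. C8 carries the phenylsulfonyl group, C3 the aldehyde group and C9 a methyl group. Which new bonds do you need? C8 is bonded to C3 and N4 to C9, and the ring drawn in the product holds five atoms: C3, C8, N5, N4 and C9.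

What did the forecaster make of this? The forecaster reasoned that the sulfonyl group would draw density from C8 and that the aldehyde would do the same to the alkene. The forecaster thought that the filled orbital of partner A would feed the empty orbital of partner B. It reasoned that this empty orbital would be largest at C9. The forecaster concluded that the pairing drawn here would leave that match partly unused, so the barrier should be raised. It expected the loss of complexation to add to the climb as well.

And the lengths? The forecaster expected the two new bonds to form in one event but unevenly. It reasoned that C8-C3 would form ahead because overlap should be strongest between the two carbon ends. It thought that N4-C9 would lag because the terminal nitrogen should be the poorer donor and the methyl group on C9 should resist the approach. The forecaster concluded that the transition state would be early because bond formation should be only partly advanced and the new ring should be far from closed.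

Now the calculation, beginning at the saddle point itself. How long is the carbon-carbon contact there? The optimised structure has a C8-C3 distance of 2.29 Å at the transition state. The forecast of 2.20 Å for C8-C3 came out 0.09 Å too short, which counts as a hit. And the nitrogen-carbon contact? Here the saddle point has an N4-C9 distance of 2.11 Å. The forecast of 2.60 Å for N4-C9 came out 0.49 Å too long. For scale, the closed ring has a C8-C3 distance of 1.53 Å at the product end of the path and an N4-C9 distance of 1.49 Å.

Next, a second yardstick: by bond order is meant the Wiberg bond order in the IAO basis, by charge the IAO charge, at B3LYP-D3(BJ)/def2-SVP. The saddle point shows a C8-C3 bond order of 0.31 at the transition state and an N4-C9 bond order of 0.38. Around these two contacts the framework has a C8-N5 bond order of 1.28, a C3-C9 bond order of 1.45 and an N4-N5 bond order of 2.22. How far along is that? C8-C3 stands at 31% of its change in bond order, and N4-C9 stands at 39% of its change in bond order. The blind forecast that C8-C3 would form ahead does not hold: by these numbers N4-C9 leads. On average the two forming bonds stand at 35% of their change in bond order. The blind forecast that the transition state would be early holds: the transition state is early.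

What does all this cost you in energy? What follows is electronic energy at ωB97X-D/def2-TZVP on geometries from B3LYP-D3(BJ)/def2-SVP in the gas phase wherever nothing else is named, with each barrier counted from the complex of the two partners. The ring at the end of the path comes with a -30.1 kcal/mol reaction energy in electronic energy between the minima at the two ends of the path at ωB97X-D/def2-TZVP//B3LYP-D3(BJ)/def2-SVP in the gas phase. Now take the two partners apart at the saddle point. The 22.7 kcal/mol of electronic energy to distort partner A, the 6.7 kcal/mol of electronic energy to distort partner B and the electronic interaction energy of -21.3 kcal/mol between them add up to the barrier of 8.1 kcal/mol in electronic energy above the separated molecules at B3LYP-D3(BJ)/def2-SVP in the gas phase. And the whole climb from the complex? The calculation gives a barrier of 22.4 kcal/mol in electronic energy above the complex of the two partners at ωB97X-D/def2-TZVP//B3LYP-D3(BJ)/def2-SVP in the gas phase. The blind forecast of 22.0 kcal/mol for the barrier in electronic energy above the complex of the two partners at ωB97X-D/def2-TZVP//B3LYP-D3(BJ)/def2-SVP in the gas phase came out 0.4 kcal/mol too low, which counts as a hit.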